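Two bonds have to be made in `CS(=O)(=O)[C:1]([CH:2]=[CH2:5])=[CH2:4].c1cc(C[CH:8]=[O:9])co1>>CS(=O)(=O)[C:1]1=[CH:2][CH2:5][O:9][C@H:8](Cc2ccoc2)[CH2:4]1`: C4-C8 and C5-O9. Look at where they go. C4 is the methylene end on C1, the carbon that bears the methylsulfonyl group, and C8 is the aldehyde carbon. C5 is the methylene end on C2, and O9 is the aldehyde oxygen.

What else changes in the drawing? C4-C1 drops to a single bond, C2-C5 drops to a single bond, and C8-O9 drops to a single bond. C1-C2 rises to a double bond. Now count the new ring in the product: C1, C2, C5, O9, C8 and C4, six atoms. The methylsulfonyl group stays on C1, and the furan ring is attached to C8 through a methylene group. The step drawn here, read from left to right, is a hetero-Diels-Alder reaction of a diene with a heterodienophile. At the saddle point the reacting atoms form a ring of six atoms, and the shape is exo.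

Where do the structures come from? The saddle point and the minima on both sides were optimised at B3LYP-D3(BJ)/def2-SVP. Every other level is a single point on those geometries, and here you have two of them, B3LYP-D3(BJ)/6-31G(d) and M06-2X/6-31G(d).

So you have two open questions. What does a change of level do to the barrier of this step? And how high is that barrier at each level? The setting, unless another is named: electronic energy, B3LYP-D3(BJ)/def2-SVP, the gas phase, with a barrier measured from the separated molecules.

Take the shifts, and begin with the other basis set. In the calculation, set against B3LYP-D3(BJ)/def2-SVP, B3LYP-D3(BJ)/6-31G(d)//B3LYP-D3(BJ)/def2-SVP lowers the barrier, counted from the separated molecules, by 1.6 kcal/mol; both barriers are in electronic energy in the gas phase. Now turn to the third level, where set against B3LYP-D3(BJ)/def2-SVP, M06-2X/6-31G(d)//B3LYP-D3(BJ)/def2-SVP raises the barrier, counted from the separated molecules, by 2.1 kcal/mol; both barriers are in electronic energy in the gas phase.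

And the barriers themselves? Level after level on the same structures (the saddle point and the minima on both sides, from B3LYP-D3(BJ)/def2-SVP), the barrier in electronic energy above the separated molecules in the gas phase reads 18.9 kcal/mol at B3LYP-D3(BJ)/def2-SVP, 17.3 kcal/mol at B3LYP-D3(BJ)/6-31G(d) and 21.0 kcal/mol at M06-2X/6-31G(d).

What about the two ends of the step? Where does the product lie against the reactants? The calculation has a -31.9 kcal/mol reaction energy between the separate, relaxed molecules of the two sides, in electronic energy at B3LYP-D3(BJ)/def2-SVP in the gas phase. Next comes a -32.1 kcal/mol reaction energy between the separate, relaxed molecules of the two sides, in electronic energy at B3LYP-D3(BJ)/6-31G(d)//B3LYP-D3(BJ)/def2-SVP in the gas phase. The remaining computed value is a -37.5 kcal/mol reaction energy between the separate, relaxed molecules of the two sides, in electronic energy at M06-2X/6-31G(d)//B3LYP-D3(BJ)/def2-SVP in the gas phase.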